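`C[C@@H:7]1[S:3][CH:2]=[C:1]1c1c(F)c(F)c(F)c(F)c1F`

A pentafluorophenyl group sits on C1, and a methyl group sits on C7, the ring carbon bonded to C1. C7 also bears one hydrogen, and C2, the other ring carbon next to C1, bears one hydrogen. The step as drawn is `C[C@@H:7]1[S:3][CH:2]=[C:1]1c1c(F)c(F)c(F)c(F)c1F>>C/[CH:7]=[C:1](\c1c(F)c(F)c(F)c(F)c1F)[CH:2]=[S:3]`.

The step drawn here, read from left to right, is a four-electron ring opening of a 2H-thiete.

What is each molecule? The reactant has a central four-membered ring of three carbons and one sulfur, with one carbon-carbon double bond inside that ring. The product is an open-chain thioaldehyde: a carbon-sulfur double bond at one end, joined through a single bond to a carbon-carbon double bond. Both are neutral, and they are isomers, one molecule on each side.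

Which bonds are gone, and which are new? S3-C7 breaks, and it is the one bond drawn as broken. No bond appears between atoms that stood apart in the reactant. S3-C2 rises to a double bond. C1-C7 rises to a double bond. C2-C1 drops to a single bond.

What does the drawing say of C7? On the reactant side, C7 is a stereocentre with a definite configuration. On the product side, it is a doubly bonded carbon with no such centre, and the drawing places the methyl group cis to the pentafluorophenyl group across C1-C7.

The two reaction energies told here are taken between the reactant and the product, each at its lowest located minimum, as the product side's energy less the reactant side's; the class is one in which one molecule becomes another; a single level serves throughout, B3LYP-D3(BJ)/def2-SVP in the gas phase, for geometries and harmonic frequencies too; 298.15 K, every species an ideal gas at 1 atm; the entropy term means minus the temperature times the entropy of the product side less that of the reactant side, so lost entropy shows as a plus.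

A correction of -1.3 kcal/mol leads from this step's reaction energy of -4.0 kcal/mol in electronic energy to -5.3 kcal/mol in free energy.

By itself the entropy term is -1.2 kcal/mol: no molecule is gained or lost, so almost none of the free motion becomes vibration, or vibration free motion; the rest of the correction, -0.1 kcal/mol, is zero-point energy and thermal enthalpy.

Class aside, over 17,607 computed steps in which one molecule becomes another, none larger than 26 non-hydrogen atoms, the corrections have their median at +0.1 kcal/mol; -1.6 kcal/mol to +3.1 kcal/mol holds four in five; without a class to go by, the rule by the count of molecules gives the estimate: the electronic reaction energy itself, with a margin of 3.0 kcal/mol.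

Within the class, over 106 counted steps, the correction has its median at -1.0 kcal/mol; -1.6 kcal/mol to -0.2 kcal/mol holds four of five; this step's own correction lies inside that range.

The class's own rule puts the reaction energy in free energy of a further step of the class at its electronic reaction energy less 1.0 kcal/mol, margin 0.8 kcal/mol, and at least four in five of the counted corrections lie that near the median; the margins told here describe the correction's spread, not the reaction energy's accuracy; the class's margin, 0.8 kcal/mol, is more than half of its median correction's 1.0 kcal/mol: the class's rule tells the sign of the correction rather than its size.

This step by the count of molecules: -4.0 kcal/mol unchanged, against -5.3 kcal/mol from the calculation, a gap of 1.3 kcal/mol, inside the count's margin of 3.0 kcal/mol.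

The class's rule on this step: -4.0 kcal/mol less 1.0 kcal/mol gives -5.0 kcal/mol, which lies 0.3 kcal/mol from the computed -5.3 kcal/mol, inside the class's margin of 0.8 kcal/mol; on this step the class's rule is the closer of the two.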